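The forecaster had the two drawn structures, the list of bonds that change, and the method and medium to be used. It had no energy, no length and no charge from the calculation. The starting material is `Nc1c[nH]c(N)c1`, a five-membered ring with one ring nitrogen and two amino groups. The product is `NC1=[C-][C@H](N)N[CH+]1`, drawn with a negative carbon and a positive carbon in the same ring. With labels the step reads `Nc1c[nH:8][c:5](N)[cH:3]1>>NC1=[C-:3][C@H:5](N)[NH:8][CH+]1`.

What happens can be read off the drawings. H3 sits on the ring carbon C3. Next to C3 is C5, which carries an amino group and is bonded to the ring nitrogen N8. C3-H3 breaks and C5-H3 forms, so a single hydrogen moves from one carbon to its neighbour. C3, C5 and H3 make up a ring of three atoms at the transition state.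

The forecaster reasoned that a hydrogen bridging two carbons would overlap poorly with both. It expected the cost to be compounded by the loss of the cyclic conjugation of the starting ring. The forecaster thought that C5 would end up as a saturated carbon, and that separated charges in the product would be expensive with no medium around them. In the forecaster's view the nitrogen lone pair next to the positive carbon could soften that charge, but it judged that this help would not make up for the losses. The product was therefore expected to lie high above the starting material, and the barrier was expected to be very high as well. The forecaster argued that a transition state on such a climb should look like the product. It expected H3 to have crossed the midpoint of the bridge, with the breaking bond stretched and the forming bond the shorter of the two.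

Now to the calculation, geometry before energy. The hydrogen starts with C3-H3 at 1.09 Å at the reactant end of the path. At the saddle point the calculation gives lengths of 1.20 Å for C5-H3 and 1.52 Å for C3-H3 at the transition state. Once the hydrogen has arrived, the calculation gives C5-H3 at 1.11 Å at the product end of the path. For what comes next, charges are IAO charges and bond orders are Wiberg bond orders in the IAO basis, at B3LYP-D3(BJ)/def2-SVP. The calculation gives a bond order of 0.63 for C5-H3 at the transition state and a bond order of 0.27 for C3-H3. As a measure of progress, on average the two forming and breaking bonds stand at 72% of their change in bond order. The hydrogen itself carries a charge of 0.20 e on H3, and its old partner carries a charge of -0.37 e on C3. As for the course of the step, the path has a single stage.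

The question of cost needs a convention: energies are given in electronic energy at ωB97M-V/def2-TZVP//B3LYP-D3(BJ)/def2-SVP in the gas phase, unless something else is named, and a barrier is counted from the minimum at the reactant end of the path. The calculation gives a barrier of 69.6 kcal/mol in electronic energy above the minimum at the reactant end of the path at ωB97M-V/def2-TZVP//B3LYP-D3(BJ)/def2-SVP in the gas phase. For the step from end to end it gives a reaction energy of 62.5 kcal/mol in electronic energy between the minima at the two ends of the path at ωB97M-V/def2-TZVP//B3LYP-D3(BJ)/def2-SVP in the gas phase.

The guesses can now be taken one at a time. On the height of the climb, the blind forecast of 75.0 kcal/mol for the barrier in electronic energy above the minimum at the reactant end of the path at ωB97M-V/def2-TZVP//B3LYP-D3(BJ)/def2-SVP in the gas phase came out 5.4 kcal/mol too high. On the bond being made, the blind forecast of 1.32 Å for C5-H3 at the transition state came out 0.12 Å too long, which counts as a hit. On the bond being given up, the forecast of 1.42 Å for C3-H3 came out 0.10 Å too short, which counts as a hit. On where the saddle point lies along the way, the blind forecast that the transition state would be late holds: the saddle point is late.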